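What could be seen before any calculation, and what could not? The forecaster had the two drawn molecules, the product and the list of bonds that change; it had no length, no bond order and no energy. To fix names, partner A is `[CH2:1]=[CH:8]/[CH:6]=[CH:5]/C`, which bears C1, C5, C6 and C8, and partner B is `N#C/[CH:2]=[CH:4]/Cl`, which bears C2 and C4. In partner A a methyl group sits on C5 and C1 is an unsubstituted methylene end. In partner B the cyano group sits on C2 and the chlorine on C4. The drawing shows what has to happen: C1-C2 forms and C5-C4 forms, so a six-membered carbocycle closes. Within partner A, C1-C8 drops to a single bond, C6-C5 drops to a single bond, and C8-C6 rises to a double bond. In partner B, C2-C4 drops to a single bond.

How did the forecaster get from there to distances? The forecaster reasoned that the two new bonds should be unequal at the saddle point. It reasoned that C1-C2 would be the tighter contact, since C1 carries no substituent. The forecaster thought that C5-C4 would remain the wider gap, since it joins the methyl-bearing carbon to the chlorine-bearing one. On the height of the climb, the forecaster argued that the cyano group should help partner B to react, and it argued that bringing two free molecules into one in the gas phase would add a penalty in free energy on top of the enthalpic cost. As for position along the path, the forecaster expected an early transition state.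

What has to be known to test this? The geometry of the saddle point comes up for inspection, which is exo and in which the reacting atoms form a ring of six atoms. The optimised structure has C1-C2 measuring 2.36 Å at the transition state. The forecast of 2.18 Å for C1-C2 is 0.18 Å shorter than the calculated value. The other contact appears as C5-C4 measuring 2.17 Å. For this second distance, the forecast of 2.35 Å for C5-C4 is 0.18 Å longer than the calculated value. The guess that C1-C2 would be the tighter contact does not hold: C5-C4 is the shorter of the two.

How far have the bonds come at that point? That question needs a definition: bond orders are Wiberg bond orders in the IAO basis and charges are IAO charges, at B3LYP-D3(BJ)/def2-SVP. By this count C1-C2 has made 31% of its change in bond order at the transition state, and C5-C4 has made 39% of its change in bond order. Across the pair, the two forming bonds have made 35% of their change in bond order on average. Concerning where the saddle point lies, the blind forecast that the transition state would be early holds: the transition state is early.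

Does charge move between the molecules? In the calculation partner A has given up 0.15 e of charge at the transition state, and partner B has taken up 0.15 e of charge at the transition state.

What remains is the energy, and an energy means nothing until its convention is fixed: what follows is free energy (low modes after Grimme, 1 M) at M06-2X/def2-TZVP on geometries from B3LYP-D3(BJ)/def2-SVP in the gas phase wherever nothing else is named, with each barrier counted from the separated molecules. The product side is reached with a reaction energy of -27.4 kcal/mol in free energy (low modes after Grimme, 1 M) between the separate, relaxed molecules of the two sides at M06-2X/def2-TZVP//B3LYP-D3(BJ)/def2-SVP in the gas phase. How high is the climb? The calculation finds a barrier of 32.1 kcal/mol in free energy (low modes after Grimme, 1 M) above the separated molecules at M06-2X/def2-TZVP//B3LYP-D3(BJ)/def2-SVP in the gas phase. Set against that number, the blind forecast of 27.0 kcal/mol for the barrier in free energy (low modes after Grimme, 1 M) above the separated molecules at M06-2X/def2-TZVP//B3LYP-D3(BJ)/def2-SVP in the gas phase lies 5.1 kcal/mol under the calculated value.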